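`FC(F)(F)c1ccc([N:4]=[N+:9]=[N-:1])cc1.C/[CH:6]=[CH:8]/[N+](=O)[O-]>>C[C@H:6]1[N:1]=[N:9][N:4](c2ccc(C(F)(F)F)cc2)[C@@H:8]1[N+](=O)[O-]`

`FC(F)(F)c1ccc([N:4]=[N+:9]=[N-:1])cc1.C/[CH:8]=[CH:6]/C>>C[C@H:8]1[N:4](c2ccc(C(F)(F)F)cc2)[N:9]=[N:1][C@@H:6]1C`

The two reactions shown share their class: either one, taken from left to right as drawn, is a 1,3-dipolar cycloaddition of an azide to an alkene.

Both members start from the azide: a benzene ring with a trifluoromethyl group para to the azide chain, which runs N4, N9, N1, with N4 on the ring and N1 at the free end. Both also have an alkene partner with C6 double-bonded to C8 and a methyl group on C6. The left-hand side of each reaction is these two separate molecules. The right-hand side is one molecule, built on a ring of five atoms: N4, N9, N1, C6, C8, and back to N4.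

The right-hand side has two new bonds, N4-C8 and N1-C6. No connection between atoms is cut. C8-C6 drops to a single bond, and N4-N9 drops to a single bond. N9 and N1 carry formal charges on the left-hand side and none on the right-hand side.

The one changed group stands on C8: a nitro group in the nitro member, a methyl group in the methyl member, whose alkene therefore has a methyl group on each carbon. On the left-hand side the group is on the alkene carbon C8; on the right-hand side it is on the ring carbon C8, bonded to N4. It sits directly on an atom whose bonds change: N4-C8 forms at the carbon carrying it, and N1-C6 forms at the neighbouring carbon.

Both reaction energies are defined alike: the difference between the separate, relaxed molecules of the two sides, with the left-hand side subtracted; lower means further towards the negative; at 1.0 kcal/mol or less apart, two reaction energies are too close to call; the four numbers rest on the structures optimised at B3LYP-D3(BJ)/def2-SVP, on which the harmonic frequencies are computed at the same level; neither the level nor the medium changes: each number is a reaction energy at B3LYP-D3(BJ)/def2-SVP in the gas phase; free energy is meant at 298.15 K, with each molecule as an ideal gas at 1 atm; two molecules end as one in both reactions: translation and rotation are given up for vibration, a loss of entropy that the free energy counts and the electronic energy does not.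

For the reaction energy in electronic energy the calculation returns -27.7 kcal/mol for the nitro member and -29.8 kcal/mol for the methyl member: the methyl member is lower in reaction energy by 2.1 kcal/mol.

The nitro member's reaction energy in free energy amounts to -10.6 kcal/mol, the methyl member's to -12.1 kcal/mol; the methyl member's reaction energy is the lower of the two, by 1.5 kcal/mol.

The difference, the methyl member's reaction energy less the nitro member's, is itself a reaction energy: that of a formal exchange, the methyl member's reaction run forwards and the nitro member's run backwards.

From electronic energy to free energy, +17.1 kcal/mol is the shift of the nitro member's reaction energy and +17.7 kcal/mol that of the methyl member's; the difference reads -2.1 kcal/mol in electronic energy and -1.5 kcal/mol in free energy and so changes by 0.6 kcal/mol.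

In this class, where 490 pairs of 505 reactions are counted, this change of the kind of energy shifts a reaction energy by 17.6 kcal/mol and the difference within a pair by 0.4 kcal/mol, median sizes; in eight pairs out of ten the difference changes by at most 0.7 kcal/mol; a lower member is named in electronic energy in 350 pairs; in free energy that member stays lower in 320, gives way in 1, and the call is too close in 29; this pair is part of that count.

Given a further pair from this class, carry the difference in electronic energy over unchanged; eight times out of ten the difference in free energy lies within 0.7 kcal/mol of that; the ranking is kept in 320 of 350 ranked pairs; single reaction energies are shifted at least twice as much, 17.6 kcal/mol against 0.4 kcal/mol in the median; whether the harmonic treatment is right in itself, these counts do not say.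

This pair: a change of 0.6 kcal/mol in the difference, within the 0.7 kcal/mol that covers eight pairs in ten; the methyl member stays the lower member, in electronic energy and in free energy.

How often such an estimate holds was counted on some computed cases of the class; for further cases it may hold less often.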